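Let us begin with what the forecaster could see: the drawn structures, the bonds that change, the level and the medium. It could see no number of the calculation, neither an energy nor a distance. We put the step on the board as `O=[C:2]([N:8]=[N+:5]=[N-:6])[C:4]1(c2ccoc2)CC1>>[N:6]#[N:5].O=[C:2]=[N:8][C:4]1(c2ccoc2)CC1`.

The step drawn here, read from left to right, is a Curtius rearrangement.

On the left the carbonyl carbon C2 carries the oxygen, C4 and N8. N8 is joined to N5, and N5 is joined to N6. The molecule also holds a cyclopropane ring, and one carbon of that ring bears a furan ring. That ring carbon is C4. Reading across the arrow, C4-N8 forms, C4-C2 breaks and N8-N5 breaks. C2-N8 rises to a double bond, N5-N6 rises to a triple bond, and N5 and N6 leave as dinitrogen.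

What would somebody make of this with no computer at hand? The forecaster reasoned that the small ring and the furan ring on C4 would help carry the partial positive charge on the migrating carbon during the bridging, but it was probably mistaken about the small ring, since a cyclopropane stabilises positive charge on a carbon next to the ring, not on a ring carbon such as C4. It expected this supposed help to lower the barrier somewhat against a plain alkyl group. The forecaster also expected the loss of dinitrogen to be the main motion. N8-N5 should be stretched substantially at the saddle point. The migration should lag behind, with C4-C2 only moderately lengthened. The forecaster concluded that a nitrogen bond far along and a carbon shift partly developed would make the transition state central, leaning to neither side.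

Now we turn to the calculation, and to the height of the climb. Unless something else is named, an energy here is an enthalpy at ωB97M-V/def2-TZVP on geometries from B3LYP-D3(BJ)/def2-SVP in the gas phase, and a barrier is counted from the reactant at its lowest located minimum. For the step on our board the calculation gives a 28.4 kcal/mol barrier in enthalpy above the reactant at its lowest located minimum at ωB97M-V/def2-TZVP//B3LYP-D3(BJ)/def2-SVP in the gas phase. The blind forecast of 26.0 kcal/mol for the barrier in enthalpy above the reactant at its lowest located minimum at ωB97M-V/def2-TZVP//B3LYP-D3(BJ)/def2-SVP in the gas phase was 2.4 kcal/mol too low. Over the whole step, from one side of the arrow to the other, we have a reaction energy in enthalpy between the separate, relaxed molecules of the two sides at ωB97M-V/def2-TZVP//B3LYP-D3(BJ)/def2-SVP in the gas phase that comes to -52.0 kcal/mol.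

Next comes the geometry, and we start at the carbonyl carbon. For the carbon-carbon bond there, the optimised structures have a C4-C2 distance of 1.49 Å at the reactant end of the path and a C4-C2 distance of 1.58 Å at the transition state. The forecast of 1.75 Å for C4-C2 was 0.17 Å too long. We move along to the nitrogen chain, where we find an N8-N5 distance of 1.24 Å at the reactant end of the path and an N8-N5 distance of 1.77 Å at the transition state. The forecast of 1.85 Å for N8-N5 was 0.08 Å too long, which counts as a hit. The third bond on our list shows a C4-N8 distance of 2.18 Å and a C4-N8 distance of 1.42 Å at the product end of the path.

Which bonds carry the motion across the barrier? That motion comes with a single imaginary frequency of 559i cm-1. N8-N5 makes up 73% of the stretching of the three forming and breaking bonds in the imaginary mode. For the two carbon bonds, C4-N8 makes up 24% of the stretching of the three forming and breaking bonds in the imaginary mode, and C4-C2 makes up 3% of the stretching of the three forming and breaking bonds in the imaginary mode.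

We fix our terms for the bonding: charges are IAO charges and bond orders are Wiberg bond orders in the IAO basis, at B3LYP-D3(BJ)/def2-SVP. Among the bonds that break, the bond order of N8-N5 at the transition state, 0.51, is smaller than that of C4-C2, 0.77. Then comes C4-N8 with a bond order of 0.15 at the transition state. The remaining two bonds on our board show C2-N8 with a bond order of 1.44 and N5-N6 with a bond order of 2.85. At the nitrogen that leaves we see N5 with a charge of 0.36 e at the reactant end of the path and N5 with a charge of 0.15 e at the transition state. At the nitrogen that stays we see N8 with a charge of -0.33 e at the reactant end of the path and N8 with a charge of -0.26 e at the transition state.

How far has each bond come? In the nitrogen chain, N8-N5 stands at 65% of its change in bond order. On the carbon side, C4-C2 stands at 23% of its change in bond order, and C4-N8 stands at 14% of its change in bond order. Along the path the bonds change in one stage. On average the three forming and breaking bonds stand at 34% of their change in bond order at the transition state. On the position along the path, the blind forecast that the transition state would be central does not hold: this is an early transition state.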